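A: Read the two reactants as drawn, `C=[CH:6][NH:3][C:7](N)=[O:8]` and `C=[CH:6][NH:3][CH:7]=[O:8]`. In each, the vinyl carbon C6 sits on N3, N3 sits on the carbonyl carbon C7, and C7 is double-bonded to O8.

B: And the products?

A: `[H]/[N:3]=[C:7](\N)[O:8][CH:6]=C` and `[H]/[N:3]=[CH:7]/[O:8][CH:6]=C`. C6-O8 forms and C6-N3 breaks. C7-N3 rises to a double bond, and C7-O8 drops to a single bond. At the transition state the reacting atoms form a ring of four atoms.

B: Where is the one change?

A: On C7. One member has an amino group there, the other a hydrogen. C7 itself neither gains nor loses a bonding partner, but it is bonded to both N3 and O8, the two atoms that exchange the vinyl group.

B: What would one say from the structures alone?

A: A forecaster reasoned that C7 would carry positive charge in the four-membered ring. It reasoned that the lone pair of an amino group on C7 would feed into that centre and spread the charge over the three heteroatoms. The forecaster argued that the same donation would put electron density on O8 and make it a better partner for C6. It expected the amino member to have the lower barrier, by a clear amount.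

B: Conventions before any energy, please.

A: Here they are: barriers are counted from the reactant as the data set optimised it on its own; unless something else is named they are given in electronic energy, in the gas phase, at B3LYP-D3/TZVP. The energies are the RGD1 data set's own, at B3LYP-D3/TZVP; the set assigned each saddle point to its reaction with a trained classifier and reports no path followed from any of them at a DFT level; bond orders and charges are ours, at B3LYP-D3(BJ)/def2-SVP on the data set's geometries.

B: Which member, then?

A: The blind forecast that the amino member would have the lower barrier does not hold: the barrier in electronic energy at B3LYP-D3/TZVP in the gas phase (above the reactant as the data set optimised it on its own) for the hydrogen member, 67.9 kcal/mol, is lower than that for the amino member, 69.6 kcal/mol.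

B: And the size of the gap?

A: On that, the blind forecast of 3.0 kcal/mol for the gap by which the amino member would lie below the other, both barriers taken in electronic energy at B3LYP-D3/TZVP in the gas phase (above the reactant as the data set optimised it on its own), came out 4.7 kcal/mol too large. From one member to the other, the barrier in electronic energy at B3LYP-D3/TZVP in the gas phase (above the reactant as the data set optimised it on its own) of the amino member lies 1.7 kcal/mol above that of the hydrogen member.

B: Where does the step finish on the energy scale in each case?

A: In the calculation the reaction energy in electronic energy at B3LYP-D3/TZVP in the gas phase (between the molecules of the two sides, each as the data set optimised it on its own) for the hydrogen member, 23.3 kcal/mol, and that for the amino member, 24.2 kcal/mol, are about the same.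

B: Now the saddle points. The amino group stands next to O8, and I would ask about the new bond to oxygen.

A: For that bond, C6-O8 at the transition state of the hydrogen member, 1.82 Å, is longer than that bond at the transition state of the amino member, 1.77 Å.

B: The bond to nitrogen?

A: In the optimised structures N3-C6 at the transition state of the hydrogen member, 1.90 Å, is longer than C6-N3 at the transition state of the amino member, 1.86 Å.

B: How far has each come?

A: A word on the scheme: charges are IAO charges and bond orders are Wiberg bond orders in the IAO basis, at B3LYP-D3(BJ)/def2-SVP on the data set's geometries. By that measure C6-N3 and C6-O8 are about equally far along at the transition state of the amino member, and the transition state is central in both members.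

B: The charges on the two heteroatoms of the ring?

A: For oxygen, the charge on O8 at the transition state of the hydrogen member, -0.40 e, is more positive than that at the transition state of the amino member, -0.44 e. For nitrogen, the charge on N3 at the transition state of the amino member, -0.47 e, is more negative than that at the transition state of the hydrogen member, -0.42 e. The vinyl carbon shows C6 with a charge of 0.11 e at the transition state of the amino member, against C6 with a charge of 0.09 e at the transition state of the hydrogen member.

B: Does the charge on N3 go along with the barrier in this pair?

A: In this pair the lower barrier in electronic energy at B3LYP-D3/TZVP in the gas phase goes with the less negative charge on N3 at the transition state.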